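In the five-membered ring of `COC(OC)[C:3]1=[C:10](C)[O:6][C:4](=[O:8])[C:5]1=[O:7]`, C3 carries a dimethoxymethyl group and C10, its partner in the ring double bond, carries a methyl group. The ring oxygen O6 links C10 to the carbonyl carbon C4, which bears O8, and C4 is bonded directly to a second carbonyl carbon, C5, which bears O7 and closes the ring at C3. The reaction as drawn is `COC(OC)[C:3]1=[C:10](C)[O:6][C:4](=[O:8])[C:5]1=[O:7]>>COC(OC)[C:3]([C:10](C)=[O:6])=[C:5]=[O:7].[C-:4]#[O+:8]`. The step drawn here, read from left to right, is a loss of carbon monoxide from a furan-2,3-dione to an alpha-oxoketene. Two bonds break, O6-C4 and C4-C5, and the ring opens. C4 leaves with O8 as carbon monoxide; C4-O8, drawn double in the ring, is drawn triple in the product, with a formal charge on each atom. C10-O6 rises to a double bond. C3-C10 drops to a single bond. C5-C3 rises to a double bond. In the new molecule C3 bears an acetyl group, made up of C10, its methyl group and O6, and forms the ketene with C5 and O7, where C5 carries only C3 and O7. The geometries come from B3LYP-D3(BJ)/def2-SVP; the barriers, electronic energies in the gas phase, count from the reactant at its lowest located minimum. The barrier of this step: 29.7 kcal/mol at B3LYP-D3(BJ)/def2-SVP; 29.6 kcal/mol at ωB97M-V/def2-TZVP; the move, -0.1 kcal/mol. Its class, 334 steps computed alike, has a median of -0.5 kcal/mol for that change, with eight of ten from -2.5 kcal/mol to +0.1 kcal/mol: this step lies inside that span. A small median move, -0.5 kcal/mol: the allowance is what to mind; for a next step of this class computed alike, add the class's median to its barrier at B3LYP-D3(BJ)/def2-SVP and allow 2.0 kcal/mol either way for the barrier at ωB97M-V/def2-TZVP: it held in eight of ten or more of these steps. This step itself: 29.7 kcal/mol at B3LYP-D3(BJ)/def2-SVP against 29.6 kcal/mol at ωB97M-V/def2-TZVP, 0.1 kcal/mol apart; with the median added 29.2 kcal/mol, 0.4 kcal/mol apart: within the allowance; for this one step adding the median widens the miss. This step is itself among the 334 steps counted.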